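Question: which bonds change in the step `C[O:5][C:9]COC(F)(F)F.C[SiH3:2]>>C[O:5][C@H:9](COC(F)(F)F)[SiH2:2]C`, and what margin does its class leave for a further step? On the left, C9 of `C[O:5][C:9]COC(F)(F)F` carries two groups: a methoxy group, attached through O5, and a methylene group whose oxygen bears a trifluoromethyl group. Its partner `C[SiH3:2]` is methylsilane, in which Si2 carries a methyl group and three hydrogens, H2 among them. The step drawn here, read from left to right, is an insertion of a singlet carbene into the Si-H bond of a hydrosilane. The right side is one molecule, `C[O:5][C@H:9](COC(F)(F)F)[SiH2:2]C`, and all three species are neutral and open-chain as drawn. The new bond C9-Si2 joins the two molecules of the left side. H2 passes from silicon to carbon: Si2-H2 breaks and C9-H2 forms. In the product, Si2 is bonded to four atoms: C9, a methyl carbon and two hydrogens. C9 also has four neighbours, all different: the former H2, Si2, O5 and the methylene carbon, and the product is drawn as one stereoisomer, with a defined configuration at C9. The two levels differ in how the energy is computed, not in the structures: the geometries are those of B3LYP-D3(BJ)/def2-SVP; by reaction energy is meant the difference between the separate, relaxed molecules of the two sides; all energies are electronic energies in the gas phase. For this step the calculation gives a reaction energy of -75.0 kcal/mol at B3LYP-D3(BJ)/def2-SVP and of -74.2 kcal/mol at ωB97M-V/def2-TZVP; that is a shift of +0.8 kcal/mol. In this class, with 39 steps counted, the shift has its median at +2.9 kcal/mol; +1.6 kcal/mol to +3.8 kcal/mol holds eight of ten; this step, one of those counted, lies under that span. On a further step of the class, the reaction energy at ωB97M-V/def2-TZVP is estimated as the one at B3LYP-D3(BJ)/def2-SVP plus 2.9 kcal/mol, usually to within 1.3 kcal/mol, that span's farthest reach from its median; the margin tells how well the one level can stand in for the other in this class, not how accurate either is. For this step the rule yields -75.0 kcal/mol plus 2.9 kcal/mol, that is -72.1 kcal/mol; at ωB97M-V/def2-TZVP the calculation gives -74.2 kcal/mol, a gap of 2.1 kcal/mol, outside the margin.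

How often such an estimate holds was counted on some computed cases of the class; for further cases it may hold less often.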